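`C/[N:4]=[CH:5]/[CH:6]=[C:7](/c1ccoc1)[O:8][SiH:9](C)C`

Which bonds change in this step, how does its barrier stand between two kinds of calculation, and what is there to allow for on a next step of its class? The bond to be made is N4-Si9 and the bond to be broken is O8-Si9, in the reaction `C/[N:4]=[CH:5]/[CH:6]=[C:7](/c1ccoc1)[O:8][SiH:9](C)C>>C[N:4](/[CH:5]=[CH:6]\[C:7](c1ccoc1)=[O:8])[SiH:9](C)C`. As drawn, from left to right, this step is a 1,5-shift of a silyl group from oxygen to nitrogen. The reactant is an open chain of five heavy atoms, N4, C5, C6, C7 and O8. At one end stands an imine: N4 bears a methyl group and is doubly bonded to C5, which carries one hydrogen. C5 is joined by a single bond to C6. C6 carries one hydrogen and is doubly bonded to C7. C7 bears O8 and a furan ring, a five-membered ring with one oxygen, attached through a ring carbon that is not bonded to the ring oxygen. O8 bears Si9, which makes this end of the chain a silyl enol ether. Si9 carries one hydrogen and two methyl groups, and all three stay on it through the step. N4-C5 drops to a single bond. C6-C7 drops to a single bond. C7-O8 rises to a double bond. In the product N4 has three single bonds, to its methyl group, to C5 and to Si9. O8 is a ketone oxygen, bonded to C7 alone. The chain's new carbon-carbon double bond stands between the two carbons that each bear a hydrogen. Counted from the reactant at its lowest located minimum: electronic energies, gas phase, geometries from B3LYP-D3(BJ)/def2-SVP throughout. Between B3LYP/def2-SVP and B3LYP-D3(BJ)/def2-SVP this step's barrier moves by +0.1 kcal/mol: from 2.5 kcal/mol to 2.6 kcal/mol. That move has a median of -1.5 kcal/mol in its class (45 steps computed alike) and runs from -3.9 kcal/mol to -0.8 kcal/mol in eight of ten: this step lies over the upper end of that span. What to allow for on a next step of this class computed alike: 2.4 kcal/mol around the barrier at B3LYP/def2-SVP with the class's median added, as in eight of ten or more of these steps. This step's own sum, 1.0 kcal/mol, misses its barrier at B3LYP-D3(BJ)/def2-SVP by 1.6 kcal/mol: within the allowance; the allowance is the longer of the span's two sides, so a step beyond the span's nearer end can still lie within the allowance; with nothing added the two barriers lie 0.1 kcal/mol apart; this step is one of the 45 steps counted.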